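`COC(=O)O[C:2]1=[CH:5][C@H:8](c2ccccc2)[N:1]=[N:4][CH2:9]1>>COC(=O)O[C:2](/[CH:5]=[CH:8]\c1ccccc1)=[CH2:9].[N:1]#[N:4]`

`CCC(=O)[C:2]1=[CH:5][C@H:8](c2ccccc2)[N:1]=[N:4][CH2:9]1>>CCC(=O)[C:2](/[CH:5]=[CH:8]\c1ccccc1)=[CH2:9].[N:1]#[N:4]`

The two reactions drawn here belong to one class: read from left to right, each is a retro-Diels-Alder loss of dinitrogen from a 3,6-dihydropyridazine to a diene.

The methoxycarbonyloxy member and the propanoyl member share one kind of ring: six atoms, among them two adjacent nitrogen atoms joined by a double bond, with a carbon-carbon double bond opposite them. In both, C8 is a stereocentre that carries a hydrogen and a phenyl group and stands between C5 and N1, C9 is a methylene carbon between N4 and C2, and C5 carries one hydrogen. The bond changes are the same for the two members. C8-N1 and C9-N4 break, and no bond forms between atoms that were apart. C8-C5 rises to a double bond, C2-C9 rises to a double bond, C5-C2 drops to a single bond, and N4-N1 rises to a triple bond. The one group that differs sits on C2. In the methoxycarbonyloxy member it is joined to C2 through an oxygen atom, which carries a carbonyl carbon with a methoxy group. In the propanoyl member it is joined through its carbonyl carbon, which carries an ethyl group. C2 is itself a reacting atom: it keeps its bond to this group, and both of its ring bonds change order. Its neighbour C9 is one end of C9-N4, the bond that breaks. The products are dinitrogen, from N1 and N4, and an open-chain diene with a terminal methylene at C9, the differing group on C2 and the phenyl group on C8, its C8-C5 double bond drawn cis.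

For either member a barrier is the height above the reactant at its lowest located minimum; no lower barrier is named where the two lie within 1.0 kcal/mol; the kind of energy and the level stay the same throughout: electronic energy, at B3LYP-D3(BJ)/def2-SVP; no structure is optimised anew in the solvent model: the geometries are the gas-phase ones.

The methoxycarbonyloxy member's barrier stands at 9.9 kcal/mol and the propanoyl member's at 8.0 kcal/mol in the gas phase; the gap is 1.9 kcal/mol, and the lower barrier is the propanoyl member's.

The barriers in a conductor-like polarizable continuum model of toluene are 10.9 kcal/mol for the methoxycarbonyloxy member and 9.1 kcal/mol for the propanoyl member, a gap of 1.8 kcal/mol with the propanoyl member as the lower.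

With the change of medium the methoxycarbonyloxy member's barrier moves by +1.0 kcal/mol and the propanoyl member's by +1.1 kcal/mol; the gap between the two, counted as the propanoyl member's barrier less the methoxycarbonyloxy member's, changes from -1.9 kcal/mol to -1.8 kcal/mol, by 0.1 kcal/mol.

For the 315 pairs counted in this class, which 253 reactions make up, the same change of medium moves a barrier by 1.1 kcal/mol in the median and a pair's gap by 0.2 kcal/mol, sizes without sign; eight of ten gaps move by 0.4 kcal/mol or less; of the 144 pairs with a called gap in the gas phase the order is the same in the conductor-like model of toluene for 127, the other way round for none and too close to call for 17; the class's count takes in this pair too.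

With a further pair of the class in view, the gap in the conductor-like model of toluene is estimated as the gap in the gas phase, plus or minus 0.4 kcal/mol in eight cases of ten; a single barrier is another matter: its median move, 1.1 kcal/mol, is at least twice the gap's, 0.2 kcal/mol; how true the continuum model is lies outside these numbers.

For this pair the gap's move is 0.1 kcal/mol: within the 0.4 kcal/mol that covers eight cases of ten; the pair's order holds: the propanoyl member has the lower barrier in the gas phase and in the conductor-like model of toluene.

How often such an estimate holds was counted on some computed cases of the class; for further cases it may hold less often.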